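The bonds that have to be made in `C[CH:3]=[N+:6]=[N-:7].C/[CH:8]=[CH:4]\C=O>>C[C@@H:3]1[N:6]=[N:7][C@@H:8](C)[C@H:4]1C=O` are C3-C4 and N7-C8, both joining the two molecules, while C3-N6 and C4-C8, each drawn double, drop to single bonds; no bond is drawn as breaking. One molecule is a diazo compound: C3 carries a methyl group and one hydrogen and is joined to the central nitrogen N6, which has a positive formal charge, and N6 is joined to the terminal nitrogen N7, which has a negative one. The other molecule is an unsaturated aldehyde with a double bond between C4 and C8. A formyl group sits on C4 and a methyl group on C8, and as drawn these two groups stand on the same side of that double bond. The product holds a new ring of five atoms, made of C3, N6, N7, C8 and C4, and the formal charges are gone: C3 is now bonded to both N6 and C4, and N7 to both N6 and C8.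

Of this reaction's class 39 reactions are computed by us and summarised on a card (the numbers of one class's reactions, counted together); each is, as drawn, a 1,3-dipolar cycloaddition of a diazo compound to an alkene; these reactions all pair a diazo compound with an (E)-1,2-disubstituted alkene, a (Z)-1,2-disubstituted or trisubstituted alkene, a cyclopropene, or a doubly activated cyclic alkene; each holds 9 to 12 non-hydrogen atoms in all. Measured from the separated molecules, every barrier here is an electronic energy at ωB97M-V/def2-TZVP//B3LYP-D3(BJ)/def2-SVP in the gas phase. The card's barriers have a median of 10.6 kcal/mol; eight of ten lie between 6.7 kcal/mol and 15.2 kcal/mol. As an estimate for a member left out, the median of the others has a mean absolute error of 2.9 kcal/mol; for 38% of the members it lies within two kcal/mol. For this reaction the estimate, the median of the other members, is 10.9 kcal/mol. For this reaction the calculation gives a barrier of 9.9 kcal/mol. Held against the range that eight in ten of the card's barriers fill, this barrier lies inside it. At 1.0 kcal/mol too high, the estimate's miss is smaller than the card's mean error of 2.9 kcal/mol. At the saddle point, the card has C3-C4 between 2.13 Å and 2.32 Å in eight of ten reactions and estimates 2.21 Å; calculated: 2.27 Å; the card has N7-C8 between 2.16 Å and 2.43 Å in eight of ten reactions and estimates 2.30 Å; calculated: 2.16 Å.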